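The bonds that have to be made and broken can be read from the labelled reaction `FC(F)c1cccc[n:8]1.Clc1ccc([C:7](=[O:1])[O:9][OH:5])cc1>>FC(F)c1cccc[n+:8]1[O-:5].Clc1ccc([C:7]([OH:1])=[O:9])cc1`. As drawn, from left to right, this step is an oxidation of a pyridine at nitrogen to its N-oxide by a peracid. Two bonds form, N8-O5 and H5-O1, and two break, O5-H5 and O5-O9. The left side holds two neutral molecules. One is `FC(F)c1cccc[n:8]1`, a pyridine whose ring nitrogen N8 bears no oxygen; a difluoromethyl group stands on a ring carbon bonded to N8. The other is `[O:1]=[C:7]([O:9][OH:5])c1ccc(Cl)cc1`, a peracid on a benzene ring, with a chlorine atom para to the ring position that carries C7. In its peroxide link, O5-O9 joins the oxygen O9 on the C7 side to the terminal oxygen O5, and O5 bears H5. The carbonyl oxygen of this molecule is O1. The right side also holds two molecules. The first is `[O-:5][n+:8]1ccccc1C(F)F`, the N-oxide, in which O5 is bonded to N8, with a formal positive charge on N8 and a formal negative charge on O5. The second is `[O:9]=[C:7]([OH:1])c1ccc(Cl)cc1`, a carboxylic acid in which O1 is the hydroxyl oxygen and bears the former H5, while O9 is the carbonyl oxygen. C7-O1 drops to a single bond, and O9-C7 rises to a double bond. Of the atoms of the peracid, O5 alone passes to the pyridine. H5 remains within the same molecule, on O1 in place of O5. The class is one in which two molecules become two others; both reaction energies are differences between the separate, relaxed molecules of the two sides, product side less reactant side; everything here is at B3LYP-D3(BJ)/def2-SVP in the gas phase, the geometries and harmonic frequencies too; 298.15 K, every species an ideal gas at 1 atm. This step has an electronic reaction energy of -26.1 kcal/mol; in free energy it stands at -24.2 kcal/mol: a correction of +1.9 kcal/mol. By itself the entropy term is +1.3 kcal/mol: no molecule is gained or lost, so little free motion is traded for vibration or back; the remaining +0.6 kcal/mol of the correction comes from zero-point energy and thermal enthalpy. Taking every class together, over 2,071 computed steps in which two molecules become two others, none larger than 23 non-hydrogen atoms, the median of the corrections is +1.9 kcal/mol and four in five fall between +0.1 kcal/mol and +3.7 kcal/mol; for a step whose class is not counted, that gives: electronic reaction energy plus 1.9 kcal/mol, margin 1.8 kcal/mol. A step run backwards has the opposite correction, though, so that estimate holds only for steps like those counted. Counting this class alone, 58 steps give a median correction of +1.0 kcal/mol, four in five between +0.8 kcal/mol and +1.7 kcal/mol; this step lies over that range. The class's rule gives a further step's reaction energy in free energy as its electronic reaction energy plus 1.0 kcal/mol, give or take 0.7 kcal/mol (how far that range reaches from its median); the two margins come from how far the corrections scatter; the error of the level itself is in neither. On this step the rule by the count of molecules gives -24.2 kcal/mol, which is the computed value to the tenth. The class's rule, worked likewise: -26.1 kcal/mol plus 1.0 kcal/mol gives -25.1 kcal/mol, 0.9 kcal/mol from the computed -24.2 kcal/mol, outside the class's margin of 0.7 kcal/mol; of the two the rule by the count of molecules lands nearer.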